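`[CH:3]#[N+:1][CH2-:9].COC[C:2]#[CH:4]>>COC[C:2]1=[CH:4][CH2:9][N:1]=[CH:3]1`

`[CH:3]#[N+:1][CH2-:9].c1cncc([C:2]#[CH:4])c1>>c1cncc([C:2]2=[CH:4][CH2:9][N:1]=[CH:3]2)c1`

The two reactions drawn here belong to one class: read from left to right, each is a 1,3-dipolar cycloaddition of a nitrile ylide to an alkyne.

Same in both: the molecule on the left, the nitrile ylide. Its chain runs C3, N1, C9. C3 carries one hydrogen and a triple bond to N1, N1 has the formal positive charge, and C9 is a methylene end with the formal negative charge. The other molecule in each reaction is a terminal alkyne, with a triple bond C2-C4 and one hydrogen on C4. Two bonds form, the same two in the methoxymethyl member and the 3-pyridyl member: C3-C2 and C9-C4. No bond breaks as drawn. C3 and C9 are joined through N1, so C2, C4, C9, N1 and C3 close a five-membered ring. In that ring C2-C4 is a double bond, the link from C3 to N1 is a double bond as well, and C9 is a saturated carbon between N1 and C4.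

The one group that changes stands on C2, an atom that gains a bond. The methoxymethyl member has a methylene there, carrying a methyl ether oxygen. The 3-pyridyl member has a pyridine ring there, with one ring carbon between the point of attachment and the ring nitrogen. Each product is the five-membered ring with that group on C2.

Which barrier is the lower is said only for gaps over 1.0 kcal/mol; the barriers are given in electronic energy, all of them at B3LYP-D3(BJ)/def2-SVP; the energies in both media rest on the geometries optimised in the gas phase; a barrier means, for both members, the height above the separated molecules.

In the gas phase the barrier is 4.7 kcal/mol for the methoxymethyl member and 6.5 kcal/mol for the 3-pyridyl member; the gap is 1.8 kcal/mol, and the lower barrier is the methoxymethyl member's.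

The barriers in a conductor-like polarizable continuum model of acetonitrile are 6.6 kcal/mol for the methoxymethyl member and 8.0 kcal/mol for the 3-pyridyl member: the methoxymethyl member has the lower barrier, by 1.4 kcal/mol.

Between the gas phase and the conductor-like model of acetonitrile the two barriers move by +1.9 kcal/mol (the methoxymethyl member) and +1.5 kcal/mol (the 3-pyridyl member); the gap, the 3-pyridyl member's barrier less the methoxymethyl member's, goes from +1.8 kcal/mol to +1.4 kcal/mol: a move of 0.4 kcal/mol.

Over 242 counted pairs, made of 245 reactions of this class, barriers move by 1.8 kcal/mol in the median, gaps by 0.4 kcal/mol, each taken without its sign; in eight of ten pairs the gap moves by 0.8 kcal/mol at most; of the 167 pairs whose gap is called in the gas phase, the order in the conductor-like model of acetonitrile is the same in 154, the reverse in none and too close to call in 13; this pair is among those counted.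

For a further pair of this class, what the gap is in the gas phase serves as the estimate in the conductor-like model of acetonitrile, and eight of ten stay within 0.8 kcal/mol of that; the barriers themselves move at least twice as far: 1.8 kcal/mol in the median against 0.4 kcal/mol; none of these numbers says how accurate the continuum model is.

Here the gap moves by 0.4 kcal/mol, which is within the allowance of 0.8 kcal/mol; and the order stands: the lower barrier is the methoxymethyl member's in the gas phase and in the conductor-like model of acetonitrile.

How often such an estimate holds was counted on some computed cases of the class; for further cases it may hold less often.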